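Let us take this case slowly. What could the forecaster see? Only the drawn structures, the list of bonds that change, and the method to be used. What could it not see? Any energy, any length, any bond order from the calculation.

Look at the reactant yourself: `C=[C:5]([NH:6][C:1]#N)[N:2](C)N`. The vinyl carbon C5 carries two nitrogens. One is N6, which bears a hydrogen and the cyano group through C1. The other is N2, which bears a methyl group and an amino group. The products are `C[N:2](N)[C:1]#N` and `C=[C:5]=[NH:6]`. Read the labels and you have the whole event: N2-C1 forms, N6-C1 breaks, N2-C5 breaks. The cyano group passes from N6 to N2, and the carbon skeleton leaves with N6 as a cumulene. The reacting atoms N2, C5, N6 and C1 make a ring of four atoms at the transition state.

How did the forecast run from there? The forecaster reasoned that a four-membered cyclic transition state is costly because the orbitals cannot align well. It thought that the lone pair on N2 would push and that the polarised carbon C1 would pull. The forecaster concluded that the barrier should lie above those of ordinary polar additions, yet it expected something below an unassisted cycloreversion. The forecaster judged the cumulene product to be poorer in energy than the conjugated reactant, so the transition state should be late. The forecaster pictured the cyano group as handed across the ring. From this it expected the new contact from N2 to C1 to be fairly developed, and it expected the old link from N6 to C1 to be stretched but still partly kept.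

Now to the optimised saddle point, bond by bond. Where does the new bond stand? The geometry has N2-C1 at 1.42 Å at the transition state, and the forecast of 1.85 Å for N2-C1 was 0.43 Å too long. For reference, the separated cyanamide product shows N2-C1 at 1.33 Å at the product end of the path.

And the bond that lets the cyano group go? It starts with N6-C1 at 1.34 Å at the reactant end of the path. At the saddle point you find N6-C1 at 2.31 Å at the transition state. On that distance, the forecast of 1.70 Å for N6-C1 was 0.61 Å too short.

The third bond, for which there was nothing to judge, goes from N2-C5 at 1.39 Å at the reactant end of the path to N2-C5 at 1.63 Å at the transition state.

How far has each bond come? A word on the bookkeeping: bond orders are Wiberg bond orders in the IAO basis and charges are IAO charges. By that count, N2-C1 stands at 80% of its change in bond order at the transition state, and N6-C1 stands at 91% of its change in bond order. The link to the vinyl carbon is another matter: N2-C5 stands at 38% of its change in bond order. In sequence, along the path N2-C5 lags behind N2-C1, and along the path N2-C5 lags behind N6-C1. Still, along the path the bonds change in one stage. Across the set, the three forming and breaking bonds have made 70% of their change in bond order on average at the transition state. The blind forecast that the transition state would be late holds: the saddle point is late.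

What remains is the height of the pass. One convention for the energies: what follows is electronic energy at B3LYP-D3(BJ)/def2-SVP in the gas phase wherever nothing else is named, with each barrier counted from the minimum at the reactant end of the path. The two ends of the path are separated by a reaction energy in electronic energy between the minima at the two ends of the path at B3LYP-D3(BJ)/def2-SVP in the gas phase that comes to 18.7 kcal/mol. The calculation finds a barrier in electronic energy above the minimum at the reactant end of the path at B3LYP-D3(BJ)/def2-SVP in the gas phase that comes to 61.8 kcal/mol. As to that climb, the blind forecast of 42.0 kcal/mol for the barrier in electronic energy above the minimum at the reactant end of the path at B3LYP-D3(BJ)/def2-SVP in the gas phase was 19.8 kcal/mol too low.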